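`O=c1o[cH:4][cH:2][cH:6][c:8]1Cl.CN(C)C(=O)[C:7]#[CH:9]`

Which bonds have to be made and broken between C4, C7, C8 and C9 can be read from the drawing: `O=c1o[cH:4][cH:2][cH:6][c:8]1Cl.CN(C)C(=O)[C:7]#[CH:9]>>CN(C)C(=O)[C:7]1=[CH:9][C@:8]2(Cl)C(=O)O[C@H:4]1[CH:2]=[CH:6]2`. As drawn, from left to right, this step is a Diels-Alder reaction of a 2-pyrone with an alkyne.

The left side holds two molecules. The first, `O=c1o[cH:4][cH:2][cH:6][c:8]1Cl`, is a six-membered ring of five carbons and one oxygen, with a carbonyl group on the ring carbon next to that oxygen. Going round from the ring oxygen on its other side come C4, C2, C6 and C8, and C8 closes the ring to the carbonyl carbon. C4 carries a hydrogen and C8 carries a chlorine. Written with localised bonds, the ring has double bonds at C4-C2 and C6-C8 and a single bond at C2-C6. The second molecule, `[CH:9]#[C:7]C(=O)N(C)C`, is a terminal alkyne: C9 carries a hydrogen, and C7 carries the dimethylamide group through its carbonyl carbon.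

The right side is one molecule, `CN(C)C(=O)[C:7]1=[CH:9][C@@:8]2(Cl)[CH:6]=[CH:2][C@@H:4]1OC2=O`. The new bonds are C8-C9 and C4-C7, and the drawing has no bond that breaks. C4 and C8 are now the two bridgeheads of a bridged bicycle, joined by three bridges of two atoms each: C7 and C9, C2 and C6, and the oxygen and carbonyl carbon of the ring ester. C6-C2 rises to a double bond, while C8-C6 and C2-C4 drop to single bonds. C9-C7, a triple bond on the left, is a double bond on the right. The dimethylamide group on C7 stands next to bridgehead C4, and the hydrogen on C9 stands next to bridgehead C8, which bears the chlorine. The drawing also fixes the configuration at C4 and C8.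

The comparison is of electronic energies in the gas phase; the two levels differ in how the energy is computed, not in the structures: the geometries are those of B3LYP-D3(BJ)/def2-SVP; reaction energies are differences between the separate, relaxed molecules of the two sides. The reaction energy of this step is -38.4 kcal/mol at B3LYP-D3(BJ)/def2-SVP, -31.5 kcal/mol at B3LYP-D3(BJ)/def2-TZVP; that is a shift of +6.9 kcal/mol. Within the class, over 389 counted steps, the shift has a median of +7.0 kcal/mol, eight of ten from +6.3 kcal/mol to +8.0 kcal/mol; this step, one of those counted, lies inside that span. Given a further step of the class, the reaction energy at B3LYP-D3(BJ)/def2-TZVP is estimated as the one at B3LYP-D3(BJ)/def2-SVP plus 7.0 kcal/mol, usually to within 1.0 kcal/mol (how far that span reaches from its median); such a margin covers the move from one level to the other and says nothing of the error left at the second. Applied to this step, the rule turns -38.4 kcal/mol into -31.4 kcal/mol (plus 7.0 kcal/mol), where B3LYP-D3(BJ)/def2-TZVP gives -31.5 kcal/mol, a gap of 0.1 kcal/mol, inside the margin.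

How often such an estimate holds was counted on some computed cases of the class; for further cases it may hold less often.

On the same geometries the more reliable ωB97M-V/def2-TZVP gives this step a reaction energy of -41.2 kcal/mol.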